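In `C[C:4](C)=[N+:8]=[N-:1].CN(C)C(=O)[C:9]#[N:3]>>CN(C)C(=O)[C:9]1=[N:3][N:1]=[N:8][C:4]1(C)C` two bonds have to form, C4-C9 and N1-N3. Nothing is drawn as breaking outright. C4-N8 drops to a single bond, and C9-N3, drawn triple in `CN(C)C(=O)[C:9]#[N:3]`, becomes a double bond. N1, the end nitrogen of the diazo unit and the bearer of the formal negative charge, must reach N3, the nitrogen of the cyano group. C4, the carbon with two methyl groups, must reach C9, the carbon attached to the carbonyl of the dimethylamide group. Closure of both bonds gives a ring of five atoms, C4, N8, N1, N3 and C9, with the dimethylamide group on C9 and both methyl groups on C4.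

The step drawn here, read from left to right, is a 1,3-dipolar cycloaddition of a diazo compound to a cyano group.

How high is the barrier of this step, and how many different numbers can carry that name for one and the same saddle point? Which kind of energy is being quoted, from which zero, and at which level?

A height needs a convention: unless something else is named, an energy here is an electronic energy at ωB97M-V/def2-TZVP on geometries from B3LYP-D3(BJ)/def2-SVP in the gas phase and a barrier is counted from the separated molecules. On that footing the calculation finds a 10.2 kcal/mol barrier at ωB97M-V/def2-TZVP//B3LYP-D3(BJ)/def2-SVP in the gas phase, in electronic energy, above the separated molecules. What becomes of this figure as the bare electronic energy gives way to the thermal quantities, one kind at a time? The first stop is an 11.6 kcal/mol barrier at ωB97M-V/def2-TZVP//B3LYP-D3(BJ)/def2-SVP in the gas phase, in electronic energy with zero-point energy, above the separated molecules. Enthalpy comes next, with a 10.8 kcal/mol barrier at ωB97M-V/def2-TZVP//B3LYP-D3(BJ)/def2-SVP in the gas phase, in enthalpy, above the separated molecules. Going from electronic energy to enthalpy at B3LYP-D3(BJ)/def2-SVP in the gas phase moves the barrier, counted from the separated molecules, by 0.6 kcal/mol: the two values count as about the same.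

The free energy of activation is the difference in free energy between the transition state and the separated molecules in their chosen standard state, the quantity that enters the rate constant in transition-state theory. For this step the free energy appears as a 23.8 kcal/mol barrier at ωB97M-V/def2-TZVP//B3LYP-D3(BJ)/def2-SVP in the gas phase, in free energy (harmonic, 1 atm), above the separated molecules. Going from electronic energy to free energy (harmonic, 1 atm) at B3LYP-D3(BJ)/def2-SVP in the gas phase raises the barrier, counted from the separated molecules, by 13.6 kcal/mol.

Two choices remain inside the free energy: the treatment of the low modes and the standard state. The low modes come first, with a 24.8 kcal/mol barrier at ωB97M-V/def2-TZVP//B3LYP-D3(BJ)/def2-SVP in the gas phase, in free energy (low modes after Grimme, 1 atm), above the separated molecules. Going from electronic energy to free energy (low modes after Grimme, 1 atm) at B3LYP-D3(BJ)/def2-SVP in the gas phase raises the barrier, counted from the separated molecules, by 14.6 kcal/mol. The standard state alone brings a 21.9 kcal/mol barrier at ωB97M-V/def2-TZVP//B3LYP-D3(BJ)/def2-SVP in the gas phase, in free energy (harmonic, 1 M), above the separated molecules. Both choices at once give a 22.9 kcal/mol barrier at ωB97M-V/def2-TZVP//B3LYP-D3(BJ)/def2-SVP in the gas phase, in free energy (low modes after Grimme, 1 M), above the separated molecules.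

How far does the barrier move when only the level of theory is exchanged on unchanged geometries? Level after level on the same structures (the saddle point and the minima on both sides, from B3LYP-D3(BJ)/def2-SVP), the barrier in electronic energy above the separated molecules in the gas phase reads 6.3 kcal/mol at B3LYP-D3(BJ)/def2-SVP, 5.3 kcal/mol at B3LYP-D3(BJ)/6-31G(d), 5.4 kcal/mol at PBE0-D3(BJ)/def2-SVP, 8.6 kcal/mol at PBE0-D3(BJ)/def2-TZVP and 10.2 kcal/mol at ωB97M-V/def2-TZVP. Two of these levels can be set beside the geometry's own. Set against B3LYP-D3(BJ)/def2-SVP, PBE0-D3(BJ)/def2-SVP//B3LYP-D3(BJ)/def2-SVP moves the barrier, counted from the separated molecules, by 0.9 kcal/mol: the two values count as about the same; both barriers are in electronic energy in the gas phase. Set against B3LYP-D3(BJ)/def2-SVP, PBE0-D3(BJ)/def2-TZVP//B3LYP-D3(BJ)/def2-SVP raises the barrier, counted from the separated molecules, by 2.3 kcal/mol; both barriers are in electronic energy in the gas phase.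

Where the step leads remains. The step has a -9.0 kcal/mol reaction energy at B3LYP-D3(BJ)/def2-SVP in the gas phase, in electronic energy, between the minima at the two ends of the path. It also has a -14.8 kcal/mol reaction energy at ωB97M-V/def2-TZVP//B3LYP-D3(BJ)/def2-SVP in the gas phase, in electronic energy, between the minima at the two ends of the path.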